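`[CH2:3]=[CH:1][CH:5]=[CH2:7].C1CC1[CH:9]=[O:8]>>C1CC1[C@@H:9]1[CH2:3][CH:1]=[CH:5][CH2:7][O:8]1`

`F/[CH:3]=[CH:1]/[CH:5]=[CH2:7].C1CC1[CH:9]=[O:8]>>F[C@@H:3]1[CH:1]=[CH:5][CH2:7][O:8][C@@H:9]1C1CC1`

The pair shown is made of two reactions of a single class: each time, from left to right as drawn, a hetero-Diels-Alder reaction of a diene with a heterodienophile.

One atom tells the two reactions apart: where the hydrogen member has a hydrogen on C3, the fluoro member has a fluorine. The left-hand side of each reaction holds two molecules. One is an open chain of four carbons, running C3, C1, C5, C7. The other is cyclopropanecarbaldehyde, whose C9 carries a cyclopropyl ring and a double bond to O8. The right-hand side of each holds one molecule, a ring of six atoms: O8, C9, C3, C1, C5 and C7. In both members C3-C9 forms and C7-O8 forms, and these two new bonds close the ring. C3-C1, C5-C7 and C9-O8 are double on the left, and each drops to a single bond. C1-C5 rises to a double bond. In the fluoro member the fluorine stands on C3 on both sides, directly on an atom whose bonds change. On the left, C3 is the end carbon of the chain, doubly bonded to C1. On the right, C3 is a ring carbon bonded to C9 through the new bond. The other new bond, C7-O8, lies further off from the fluorine.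

At neither level is a structure relaxed again: reactants and products stand as optimised at B3LYP-D3(BJ)/def2-SVP; either member's reaction energy is a difference between the separate, relaxed molecules of the two sides: right-hand side less left-hand side; which member has the lower, that is the more negative, reaction energy is said only for differences above 1.0 kcal/mol; the four reaction energies are electronic energies, computed for the gas phase.

Taken at B3LYP/def2-SVP, the reaction energy is -17.0 kcal/mol in the hydrogen member's case and -15.9 kcal/mol in the fluoro member's: the hydrogen member is lower in reaction energy by 1.1 kcal/mol.

At B3LYP-D3(BJ)/def2-SVP the hydrogen member shows a reaction energy of -22.6 kcal/mol, the fluoro member one of -21.7 kcal/mol; with a difference of 0.9 kcal/mol no lower member is named.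

The difference, the fluoro member's reaction energy less the hydrogen member's, is what a formal exchange would cost or give: the fluoro member's reaction forwards together with the hydrogen member's backwards.

Between B3LYP/def2-SVP and B3LYP-D3(BJ)/def2-SVP the shifts in reaction energy are -5.6 kcal/mol for the hydrogen member, -5.8 kcal/mol for the fluoro member: the difference goes from +1.1 kcal/mol to +0.9 kcal/mol, a change of 0.2 kcal/mol.

For this class the count runs over 1,499 pairs, which draw on 1,358 reactions: by size, reaction energies shift by 6.8 kcal/mol in the median and differences change by 0.4 kcal/mol; eight in ten differences change by no more than 1.3 kcal/mol; a lower member is named at B3LYP/def2-SVP in 1,148 pairs; at B3LYP-D3(BJ)/def2-SVP that member stays lower in 1,013, gives way in 6, and the call is too close in 129; this pair is one of the pairs counted for the class.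

If a pair is a new one of this class, take the difference as it stands at B3LYP/def2-SVP and use that value at B3LYP-D3(BJ)/def2-SVP: eight pairs out of ten stay within 1.3 kcal/mol; of the 1,148 ranked pairs the ranking survives in 1,013; single reaction energies are shifted at least twice as much, 6.8 kcal/mol against 0.4 kcal/mol in the median; the counts compare one setting with the other and give no verdict on either level.

This pair: a change of 0.2 kcal/mol in the difference, within the 1.3 kcal/mol that covers eight pairs in ten; the ranking that can be given at B3LYP/def2-SVP, with the hydrogen member lower, is too close to call at B3LYP-D3(BJ)/def2-SVP.

How often such an estimate holds was counted on some computed cases of the class; for further cases it may hold less often.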